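`Clc1ccccc1-[c:8]1[n:4][n:3][cH:5][n:11][n:7]1.C[C:6]#[CH:1]>>C[C:6]1=[CH:1][C@:8]2(c3ccccc3Cl)[N:4]=[N:3][C@H:5]1[N:11]=[N:7]2`

`Br[c:8]1[n:4][n:3][cH:5][n:11][n:7]1.C[C:6]#[CH:1]>>C[C:6]1=[CH:1][C@:8]2(Br)[N:4]=[N:3][C@H:5]1[N:11]=[N:7]2`

As drawn, from left to right, either reaction is a Diels-Alder reaction of an azine with an alkyne.

What stays the same in both reactions is the alkyne, the core of the azine and the pair of bonds that join them. The alkyne is propyne, `[CH:1]#[C:6]C`: its triple bond, C1-C6, links a terminal carbon, C1, bearing hydrogen, to an internal carbon, C6, bearing a methyl group. The azine is a tetrazine, a six-membered ring of four nitrogen atoms and two carbon atoms. Around the ring the atoms run C8, N4, N3, C5, N11, N7, so C8 and C5 stand opposite each other, and C5 bears hydrogen.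

Two bonds form in each reaction, C8-C1 and C5-C6, and as drawn neither reaction breaks a bond. C1-C6 is a double bond in the product. In the azine ring, C8-N4, C8-N7, N3-C5 and N11-C5 are drawn single in the product, and N4-N3 and N7-N11 are drawn double.

The one group that differs sits on C8, the atom at which C8-C1 forms. In the 2-chlorophenyl member, `Clc1ccccc1-[c:8]1[n:4][n:3][cH:5][n:11][n:7]1`, C8 carries a benzene ring with chlorine on the ring carbon adjacent to the point of attachment. In the bromo member, `Br[c:8]1[n:4][n:3][cH:5][n:11][n:7]1`, C8 carries a bromine atom.

Each product, `C[C:6]1=[CH:1][C@:8]2(c3ccccc3Cl)[N:4]=[N:3][C@H:5]1[N:11]=[N:7]2` for the 2-chlorophenyl member and `C[C:6]1=[CH:1][C@:8]2(Br)[N:4]=[N:3][C@H:5]1[N:11]=[N:7]2` for the bromo member, is a bicycle in which C8 and C5 are linked by three two-atom bridges: N4-N3, N7-N11 and C1-C6.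

Electronic energy and the gas phase apply to every barrier here; a barrier means, for both members, the height above the separated molecules; which barrier is the lower is said only for gaps over 1.0 kcal/mol; the energies at both levels rest on the geometries optimised at B3LYP-D3(BJ)/def2-SVP.

For the 2-chlorophenyl member the barrier at B3LYP-D3(BJ)/def2-SVP is 11.6 kcal/mol, for the bromo member it is 13.5 kcal/mol; the 2-chlorophenyl member's is the lower by 1.9 kcal/mol.

The 2-chlorophenyl member's barrier stands at 15.8 kcal/mol and the bromo member's at 17.0 kcal/mol at ωB97M-V/def2-TZVP; the 2-chlorophenyl member's is the lower by 1.2 kcal/mol.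

Set against B3LYP-D3(BJ)/def2-SVP, ωB97M-V/def2-TZVP moves the 2-chlorophenyl member's barrier by +4.2 kcal/mol and the bromo member's by +3.5 kcal/mol; the gap, the bromo member's barrier less the 2-chlorophenyl member's, goes from +1.9 kcal/mol to +1.2 kcal/mol: a move of 0.7 kcal/mol.

With 150 pairs of 119 reactions of this class counted, by size, the median move is 4.1 kcal/mol for a barrier and 0.5 kcal/mol for a gap, and eight gaps of ten move by 1.2 kcal/mol or less; of the 74 pairs whose gap is called at B3LYP-D3(BJ)/def2-SVP, the order at ωB97M-V/def2-TZVP is the same in 60, the reverse in none and too close to call in 14; the class's count takes in this pair too.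

As for a further pair of this class, the gap at ωB97M-V/def2-TZVP is usually found within 1.2 kcal/mol of the gap at B3LYP-D3(BJ)/def2-SVP; the barriers themselves move at least twice as far: 4.1 kcal/mol in the median against 0.5 kcal/mol; the 1.2 kcal/mol comes from the spread of the gaps' moves and says nothing of the error of either level.

Here the gap moves by 0.7 kcal/mol, which is within the allowance of 1.2 kcal/mol; the 2-chlorophenyl member has the lower barrier at B3LYP-D3(BJ)/def2-SVP and at ωB97M-V/def2-TZVP alike: the order holds.

How often such an estimate holds was counted on some computed cases of the class; for further cases it may hold less often.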